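`N#CC[CH:2]=[CH2:3].C1CCC([C:4](=[O:9])[O:8][OH:7])C1>>N#CC[C@@H:2]1[CH2:3][O:7]1.C1CCC([C:4]([OH:9])=[O:8])C1`

`N#CC[CH:2]=[CH2:3].Clc1ccc([C:4](=[O:9])[O:8][OH:7])cc1>>N#CC[C@H:2]1[CH2:3][O:7]1.Clc1ccc([C:4]([OH:9])=[O:8])cc1`

The pair shown is made of two reactions of a single class: from left to right as drawn, an epoxidation of an alkene by a peracid (the Prilezhaev reaction) each time.

The change from one reaction to the other is the group on C4: a cyclopentyl ring in the cyclopentyl member, a 4-chlorophenyl ring in the 4-chlorophenyl member. On the left-hand side of each reaction stand two molecules. One is the alkene, with a double bond between C2 and C3 and a cyanomethyl group on C2. The other is the peracid, in which C4 bears O9 and O8, O8 bears O7, and O7 bears H7. On the right-hand side stand an epoxide, whose three-membered ring consists of C2, C3 and O7, and a carboxylic acid, with O8 and O9 on C4. The right-hand side has three bonds that the left-hand side lacks: C3-O7, C2-O7 and H7-O9. Two bonds are gone: O7-H7 and O7-O8. C3-C2 drops to a single bond, C4-O9 drops to a single bond, and O8-C4 rises to a double bond. The varied group sits directly on C4, an atom whose bonds change. On the left-hand side it stands in the peracid, the molecule that holds O7, apart from the alkene with C2 and C3. On the right-hand side it stands in the acid, apart from the epoxide.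

One definition serves both members: right-hand side less left-hand side, taken between the separate, relaxed molecules of the two sides; the reaction energies compared are electronic ones, from the single level B3LYP-D3(BJ)/def2-SVP; in the solvent model no structure is relaxed again: reactants and products stand as optimised in the gas phase; two reaction energies within 1.0 kcal/mol of each other are too close to call; otherwise the more negative one is named as the lower.

In the gas phase the cyclopentyl member shows a reaction energy of -47.1 kcal/mol, the 4-chlorophenyl member one of -48.4 kcal/mol; the difference comes to 1.3 kcal/mol, and the lower value belongs to the 4-chlorophenyl member.

For the reaction energy in a conductor-like polarizable continuum model of toluene the calculation returns -48.6 kcal/mol for the cyclopentyl member and -50.1 kcal/mol for the 4-chlorophenyl member; the two differ by 1.5 kcal/mol, with the 4-chlorophenyl member the lower.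

The difference, the 4-chlorophenyl member's reaction energy less the cyclopentyl member's, is what a formal exchange would cost or give: the 4-chlorophenyl member's reaction forwards together with the cyclopentyl member's backwards.

Putting the conductor-like model of toluene in place of the gas phase shifts the cyclopentyl member's reaction energy by -1.5 kcal/mol and the 4-chlorophenyl member's by -1.7 kcal/mol; with its sign, the difference is -1.3 kcal/mol before and -1.5 kcal/mol after the change, 0.2 kcal/mol apart.

For 570 pairs from 412 reactions of the class, 0.2 kcal/mol is the median size of a difference's change, 1.5 kcal/mol that of a reaction energy's shift; in eight pairs out of ten the change is 0.5 kcal/mol or less; ranking is possible in the gas phase for 314 pairs: in the conductor-like model of toluene the ranking comes out the same in 302, opposite in none, too close to call in 12; that count includes this pair.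

Looking ahead to the next pair of this class, estimate the difference in the conductor-like model of toluene by the one in the gas phase; eight times out of ten the two lie within 0.5 kcal/mol; in 302 of the 314 ranked pairs the lower member stays the same; single reaction energies are shifted at least twice as much, 1.5 kcal/mol against 0.2 kcal/mol in the median; the 0.5 kcal/mol reflects how the differences scatter, not how accurate the continuum model is.

The rule, applied to this pair, misses by 0.2 kcal/mol, within the 0.5 kcal/mol allowed; the ranking is the same both times: the 4-chlorophenyl member lies lower in the gas phase and in the conductor-like model of toluene.

How often such an estimate holds was counted on some computed cases of the class; for further cases it may hold less often.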